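A cyano group and an isopropyl group are the two substituents that sit on reacting atoms here: `N#C/[CH:4]=[CH:9]/[CH:7]=[CH2:1].CC(C)[CH:6]=[O:5]>>CC(C)[C@@H:6]1[CH2:1][CH:7]=[CH:9][C@@H:4](C#N)[O:5]1`. The step drawn here, read from left to right, is a hetero-Diels-Alder reaction of a diene with a heterodienophile.

The diene is `N#C/[CH:4]=[CH:9]/[CH:7]=[CH2:1]`, an open chain of four carbons running C4, C9, C7, C1, with one double bond between C4 and C9, another between C7 and C1, and a single bond joining C7 to C9. C1 is a bare methylene end with two hydrogens on it. C4, the other end, carries one hydrogen and the cyano group. The inner carbons, C9 and C7, hold one hydrogen each.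

The heterodienophile is `CC(C)[CH:6]=[O:5]`, an aldehyde. C6 is double-bonded to O5 and also carries one hydrogen and the isopropyl group; O5 has no other substituent. Neither partner is the same at both reacting ends. Of the two pairings that can be drawn, this step joins C1 to C6 and C4 to O5.

Two bonds form: C1-C6 and C4-O5. C6-O5 drops to a single bond. C1-C7 drops to a single bond, C9-C4 drops to a single bond, and C7-C9 rises to a double bond. At the saddle point the reacting atoms form a ring of six atoms, and the shape is exo.

The product, `CC(C)[C@@H:6]1[CH2:1][CH:7]=[CH:9][C@@H:4](C#N)[O:5]1`, has a new six-membered ring of one oxygen and five carbons. C4 now bears the cyano group, a hydrogen and O5, while C6 bears the isopropyl group, a hydrogen, O5 and C1; both are drawn as stereocentres.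

Geometries from B3LYP-D3(BJ)/def2-SVP; on them electronic energies in the gas phase, barriers from the separated molecules. At M06-2X/def2-TZVP this step's barrier is 30.3 kcal/mol, at ωB97M-V/def2-TZVP 29.9 kcal/mol: a move by -0.4 kcal/mol. Among the 638 steps of its class computed alike the median move is -0.2 kcal/mol; between -1.2 kcal/mol and +0.8 kcal/mol lie eight of ten: this step lies inside that span. The class's median move, -0.2 kcal/mol, is small: what counts on a next step of this class computed alike is the allowance: the barrier at M06-2X/def2-TZVP with the median added came within 1.0 kcal/mol of the barrier at ωB97M-V/def2-TZVP in eight of ten or more of these steps. For this step the sum is 30.1 kcal/mol and the barrier at ωB97M-V/def2-TZVP 29.9 kcal/mol: 0.2 kcal/mol apart, within the allowance.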